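`C/[CH:4]=[C:1](/C)[O:3][B:8](C)C.C[CH:7]=[O:5]`

A methyl group sits on each of the three carbons C4, C1 and C7 in the step `C/[CH:4]=[C:1](/C)[O:3][B:8](C)C.C[CH:7]=[O:5]>>C[C@H:4]([C:1](C)=[O:3])[C@@H:7](C)[O:5][B:8](C)C`. The step drawn here, read from left to right, is an aldol addition of a boron enolate to an aldehyde over a ring of six in which boron passes from the enolate's oxygen to the aldehyde's. The left side holds two separate molecules. The enolate `C/[CH:4]=[C:1](/C)[O:3][B:8](C)C` has a hydrogen beside the methyl group on C4, and C4 is double-bonded to C1, which also bears O3. O3 is bonded to B8, and B8 carries two methyl groups. The methyl groups on C4 and C1 are drawn on opposite sides of that double bond. The aldehyde `C[CH:7]=[O:5]` has a hydrogen on C7 and a double bond from C7 to O5. The right side holds one molecule, `C[C@H:4]([C:1](C)=[O:3])[C@@H:7](C)[O:5][B:8](C)C`. It is a ketone with C1 as its carbonyl carbon and O3 as its carbonyl oxygen, and C4 stands between C1 and C7. O5 is bonded to C7 on one side and to B8 on the other. New on this side are the C4-C7 bond and the B8-O5 bond, and the O3-B8 bond is gone. C1-O3 rises to a double bond, while C4-C1 and O5-C7 each drop to a single bond. C4 and C7 each hold four different groups in the product, and both are drawn as stereocentres. Each reaction energy is taken between the separate, relaxed molecules of the two sides; the energies are electronic, in the gas phase; both levels are run on one set of geometries, from B3LYP-D3(BJ)/def2-SVP. At B3LYP-D3(BJ)/def2-SVP this step's reaction energy is -27.4 kcal/mol; at B3LYP-D3(BJ)/def2-TZVP it is -22.5 kcal/mol; that is a shift of +4.9 kcal/mol. Among the 54 steps counted for this class, the same change of level shifts the reaction energy by +4.9 kcal/mol in the median, by +3.9 kcal/mol to +5.6 kcal/mol in eight of ten; among those counted, this step lies inside that span. With a further step of this class in hand, its reaction energy at B3LYP-D3(BJ)/def2-SVP plus 4.9 kcal/mol stands for the one at B3LYP-D3(BJ)/def2-TZVP; the margin is 1.0 kcal/mol (how far the span above reaches from its median); what the margin covers is the shift's spread among the counted steps, not the error of either level. On this step -27.4 kcal/mol plus 4.9 kcal/mol gives -22.5 kcal/mol, which is the value computed at B3LYP-D3(BJ)/def2-TZVP to the tenth.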